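`Fc1ccccc1[C:8]1=[CH:3][C@@H:1]2O[C@H:6]1[CH:9]=[CH:5]2`

Bonds to sort out, by label: C1-C5 and C6-C9 in `Fc1ccccc1[C:8]1=[CH:3][C@@H:1]2O[C@H:6]1[CH:9]=[CH:5]2>>Fc1ccccc1-[c:8]1[cH:3][cH:1]o[cH:6]1.[CH:5]#[CH:9]`. The step drawn here, read from left to right, is a retro-Diels-Alder loss of an alkyne from a 7-oxanorbornadiene to a furan. C1-C5 and C6-C9 both break, and no bond forms between atoms that were apart on the left. The left side is one bicyclic molecule with bridgehead carbons C1 and C6. Three bridges link them: the ring oxygen alone, the pair C3 and C8 joined by a double bond, and the pair C5 and C9 joined by a double bond. The right side has two molecules. C5 and C9 make up acetylene, where C9-C5 rises to a triple bond. The oxygen with C1, C3, C8 and C6 makes up the furan ring of the other molecule. In that ring C1-C3 rises to a double bond, C8-C6 rises to a double bond and C3-C8 drops to a single bond. C1, C5, C6 and C9 each carry one hydrogen and no other group. The ortho-fluorophenyl group stands on C8, a neighbour of C6, with its fluorine on the ring carbon next to the point of attachment. C3, the neighbour of C1, carries a hydrogen, so the two bridgeheads differ in what stands beside them, and C1-C5 and C6-C9 are distinct bonds. The class is one in which one molecule becomes two; a reaction energy here is the product side's energy less the reactant side's, taken between the separate, relaxed molecules of the two sides; the level is B3LYP-D3(BJ)/def2-SVP in the gas phase, for geometries and harmonic frequencies too. In electronic energy the reaction energy is 14.9 kcal/mol, with zero-point energy 10.8 kcal/mol: this step's correction comes to -4.1 kcal/mol. Every vibration keeps some energy even at absolute zero, its zero-point energy; one molecule ends as two, so some vibrations have turned into free motion, and the product side holds less zero-point energy. Over all 8,144 computed steps in which one molecule becomes two, whatever their class, none larger than 24 non-hydrogen atoms, around a median of -3.8 kcal/mol, four in five of the corrections lie from -5.0 kcal/mol to -2.4 kcal/mol; a step of an unknown class can go by this: take 3.8 kcal/mol off its electronic reaction energy, give or take 1.4 kcal/mol. In this one class 242 steps are counted: median correction -3.8 kcal/mol, four fifths of them between -4.4 kcal/mol and -3.0 kcal/mol; the step told here stands inside that range. On a further step of the class the estimate of the reaction energy with zero-point energy is its electronic reaction energy less 3.8 kcal/mol, give or take 0.8 kcal/mol, as far as that range reaches from the median; neither margin says how accurate a reaction energy is at this level: each measures the spread of the correction. Here the rule by the count of molecules yields 11.1 kcal/mol and the calculation 10.8 kcal/mol: a gap of 0.3 kcal/mol, inside that rule's margin of 1.4 kcal/mol. The class's rule yields 14.9 kcal/mol less 3.8 kcal/mol, that is 11.1 kcal/mol, and leaves 0.3 kcal/mol to the computed 10.8 kcal/mol: inside the class's margin of 0.8 kcal/mol; here the two rules come equally near.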